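What stays the same on both sides of this step is the far end of the substrate, a benzene ring joined to a thiophene ring that bears an unsaturated amide side chain, together with the set of ligands other than the hydride on the metal. The answer begins from the drawing of this cobalt hydride alkene complex and its alkyl product: `[CoH:1]<-1(<-[CH:4](c2ccc(cc2)-c2cc(/C=C(\C)C(=O)N)sc2)=[CH2:5]1)(<-[C-:3]#[O+])(<-[C-]#[O+])<-[P:6](c1ccccc1)(c1ccccc1)c1ccccc1>>[Co:1]([C@H:4]([CH3:5])c1ccc(-c2csc(c2)/C=C(/C(N)=O)C)cc1)(<-[C-:3]#[O+])(<-[C-]#[O+])<-[P:6](c1ccccc1)(c1ccccc1)c1ccccc1`. The step is a hydride shift from cobalt to the end carbon of a bound alkene. Reading the left side, at the start Co1 carries triphenylphosphine and two carbon monoxide ligands. Phenyl rings fill the phosphorus P6, C3 is a carbonyl carbon on Co1, and the metal also holds H1 and, side-on, the alkene C4-C5. C4 bears the benzene ring, and C5 is the end carbon of the alkene. C5-H1 forms, and Co1-H1 and Co1-C5 pass into an agostic contact. On the right side, C4 carries Co1, its own hydrogen, the benzene ring and the methyl group C5.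

The drawing leaves several matters open. How does the alkene lie against the hydride? The alkene starts lined up with the bond from Co1 to H1. Where does the phosphine stand on the metal? At the start P6 stands opposite H1 on Co1, and at the end it still stands opposite H1. What becomes of H1 once it reaches C5? At the end H1 and C5 are held by Co1 in an agostic contact, which the drawing leaves out. Which spin state applies? All three points were calculated with paired spins, as a singlet. How many ligand arrangements enter the answer? One arrangement of the ligands was computed. Does the amide side chain or the thiophene ring enter as a reaction site? No other reactive group of the molecule was examined.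

The geometries come next, and then the energies. The neural network potential OrbMol v2 produced the energies and structures; OrbMol v2 aims to copy ωB97M-V/def2-TZVPD, and a small network taught at that level on like steps corrected geometries and energies alike. Start with the bond being made. C5-H1 is 1.66 Å at the saddle point and 1.24 Å in the product form. The bonds on the metal follow. In the reactant form Co1-H1 is 1.47 Å, at the transition state 1.48 Å, in the product form 1.61 Å. Co1-C5 runs from 2.19 Å through 2.12 Å in the transition structure to 2.13 Å. The carbon framework of the alkene and its link to the metal come next: in the reactant form C4-C5 is 1.36 Å, at the transition state 1.40 Å, in the product form 1.46 Å, and at the transition state Co1-C4 is 2.11 Å, in the product form 2.01 Å. The angle C4-Co1-H1 is 90° at the saddle. For the ligands that stay in place, Co1-P6 is 2.19 Å in the transition structure, against 2.21 Å in the reactant form and 2.16 Å in the product form, and Co1-C3 reads 1.78 Å at the saddle, against 1.76 Å in the reactant form and 1.80 Å in the product form.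

Barriers count from the starting form, as gas-phase electronic energy. This step has a barrier of 1.2 kcal/mol. A single initial conformer stands behind the barrier. The step ends 2.3 kcal/mol below its start, which leaves a return barrier of 3.5 kcal/mol. In one direction, forward or back, the barrier is near the error of the method. The electronic energies hold no zero-point energy, and a hydrogen moves in this step. This is a single step of the cycle, from a complex treated as already formed. The drawing fixed which carbon ends on cobalt, and the calculation did not choose it.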